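A: In `[CH:2]#[N+:5][CH2-:3].CO[C:7](C)=[CH2:6]>>CO[C@@:7]1(C)[CH2:3][N:5]=[CH:2][CH2:6]1`, C2-C6 and C3-C7 have to be made: what else changes, and what does each reacting atom carry?

B: As drawn, from left to right, this step is a 1,3-dipolar cycloaddition of a nitrile ylide to an alkene.

Take the bonds one at a time. C2-C6 forms between one end of the ylide and the methylene end of the alkene. C3-C7 forms between the other end of the ylide and the substituted carbon of the alkene. No bond breaks outright in this drawing, and C6-C7, the double bond of the alkene, drops to a single bond.

Now look at what each molecule brings. The ylide is a chain of three heavy atoms. C2 carries one hydrogen and is joined by a triple bond to N5, which bears the formal positive charge. N5 is joined by a single bond to C3, a methylene carbon with the formal negative charge, so the molecule is neutral overall. The two carbons at the ends of this chain are the ones that take up new bonds; N5 in the middle takes up none.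

In the alkene, C7 bears a methoxy group and a methyl group, and C6 is a methylene end with two hydrogens. The methoxy group and the methyl group stay as they are throughout. The drawing pairs the ends in one particular way: the methylene end of the ylide goes with the substituted carbon, and the end with one hydrogen goes with the methylene end of the alkene.

New in the product is a five-membered ring of C7, C3, N5, C2 and C6, and the formal charges are gone. N5 now has a double bond to C2, which keeps its hydrogen, and C7 now bears four groups and is a stereocentre as drawn.

B3LYP-D3(BJ)/def2-SVP, gas phase, for energies, geometries and harmonic frequencies alike; in this class two molecules meet at the saddle point, and both barriers count from the separated molecules. The energy that vibrations keep at absolute zero, the zero-point energy, differs between starting point and saddle point: that difference is added. The barrier goes from 12.3 kcal/mol in electronic energy to 13.5 kcal/mol with zero-point energy: by +1.2 kcal/mol. 104 reactions of the class are counted: their median correction is +1.4 kcal/mol, and four of five run from +1.0 kcal/mol to +1.6 kcal/mol. For a further reaction of the class: its electronic barrier plus 1.4 kcal/mol, margin 0.4 kcal/mol: enough in at least four of five counted reactions. 12.3 kcal/mol plus 1.4 kcal/mol makes 13.7 kcal/mol; computed: 13.5 kcal/mol; the gap, 0.2 kcal/mol, lies inside the margin.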